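Start with what the drawing shows. The reactant `C[CH:9](C)[C:2](=O)/[C:8](N)=[CH:4]/N` has a three-carbon chain, C2, C8 and C4. C2 is a ketone carbon and carries the isopropyl carbon C9, which has two methyl groups. C8 sits in the middle, bears an amino group and is drawn with a double bond to C4. C4 is the chain end, with one hydrogen and a second amino group. In the product `C[CH:9](C)[CH:4](N)[C:8](N)=[C:2]=O` the isopropyl group stands on C4, and C2 is left with only its oxygen and C8 as neighbours, which makes it a ketene carbon.

The bookkeeping is short. C9-C2 breaks. C9-C4 forms. C2-C8 rises to a double bond. C8-C4 drops to a single bond. At the transition state the atoms C9, C2, C8 and C4 make up a ring of four.

What would one expect from these structures alone? The forecaster reasoned that a secondary alkyl carbon would have to travel over C8 with nothing to relay it comfortably. It pictured a bridged arrangement in which C9 would be bonded well to neither end, and it expected only slight help from the two amino groups. The forecaster concluded that the barrier should be large. The forecaster also thought that the step would cost energy overall, since conjugation between the terminal amino group and the carbonyl would be given up and a ketene made. The forecaster argued that C9 should pull away from C2 before the contact to C4 develops, so it expected the old bond to change ahead of the new one. The forecaster inferred that the transition state should lie late, close to the ketene in geometry. The forecaster expected a smooth run into the product with no hidden plateau, so the path should have one stage.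

Now the path itself, with two conventions set down at the outset. On energies, barriers are counted from the minimum at the reactant end of the path; unless something else is named they are given in electronic energy, in the gas phase, at B3LYP-D3(BJ)/def2-SVP. On bonding, by bond order is meant the Wiberg bond order in the IAO basis, by charge the IAO charge.

Look at the two contacts of C9 where the stretch of bond changes opens: 3% into the stretch of the path in which the bonds change, the electronic energy at B3LYP-D3(BJ)/def2-SVP in the gas phase stands at 49.4 kcal/mol above the minimum at the reactant end of the path; C9-C4 is 2.47 Å long (bond order 0.02), C9-C2 is 1.69 Å long (0.86).

The next thing to watch is how the two distances from C9 stand against each other near the top of the profile. There, 51% into that stretch the energy stands at 76.7 kcal/mol; C9-C4 is 2.20 Å long (bond order 0.42), C9-C2 is 2.23 Å long (0.29).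

How high is the top? The path's own level yields a barrier of 76.9 kcal/mol in electronic energy above the minimum at the reactant end of the path at B3LYP-D3(BJ)/def2-SVP in the gas phase. A single-point energy on the same geometries comes out as a barrier of 80.9 kcal/mol in electronic energy above the minimum at the reactant end of the path at ωB97M-V/def2-TZVP//B3LYP-D3(BJ)/def2-SVP in the gas phase. Against that height, the blind forecast of 55.0 kcal/mol for the barrier in electronic energy above the minimum at the reactant end of the path at B3LYP-D3(BJ)/def2-SVP in the gas phase lies 21.9 kcal/mol under the calculated value.

Where along the bond changes does the summit sit? The transition state comes at 47% of the stretch of the path in which the bonds change. On its position, the blind forecast that the transition state would be late does not hold: judged by how far the bond changes have come, the transition state is central.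

Then the two bonds to C9. C9-C2 is half changed at 39% of the stretch of the path in which the bonds change, and C9-C4 is half changed at 56% of that stretch. As to the sequence, the blind forecast that C9-C2 would change before C9-C4 along the path has the numbers leaning in its favour: they put C9-C2 ahead, though not by enough on every measure for a firm call.

That leaves the form of the profile from one end to the other. The forecast that the path would run in one stage holds: the path has a single stage.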